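Bonds to make in `Br[c:7]1[cH:9][cH:6]o[cH:3]1.FC(F)C[CH:2]=[O:5]>>FC(F)C[C@@H:2]1[C@@H:6]2O[C@@H:3]([C:7](Br)=[CH:9]2)[O:5]1`: C6-C2 and C3-O5. So the aldehyde carbon C2 goes onto C6, the aldehyde oxygen O5 goes onto C3, and these are the two ring carbons flanking the furan oxygen. The rest of the bonding has to shift as well: C2-O5 drops to a single bond, C6-C9 and C7-C3 each drop to a single bond, and C9-C7 rises to a double bond. The bromine stays on C7, which ends up in that double bond. The furan oxygen stays bonded to both C6 and C3 and bridges them in the product, and the difluoroethyl chain stays on C2. Reading round the product, C2, C6, C9, C7, C3 and O5 make a six-membered ring.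

The step drawn here, read from left to right, is a hetero-Diels-Alder reaction of a diene with a heterodienophile.

The saddle point and the minima on both sides were optimised at B3LYP-D3(BJ)/def2-SVP in the gas phase. At the saddle point the reacting atoms form a ring of six atoms, and the shape is exo. Every other level in these notes is a single point on those geometries.

Open questions for each level: how high is the barrier, what is the reaction energy, and how far does the barrier differ from the one at the level of the optimisation?

For these notes, energies are given in electronic energy at B3LYP-D3(BJ)/def2-SVP in the gas phase and a barrier is counted from the separated molecules, unless something else is named. Start with the level of the optimisation, where the calculation has a barrier of 21.8 kcal/mol at B3LYP-D3(BJ)/def2-SVP in the gas phase, in electronic energy, above the separated molecules. Alongside it stands a reaction energy of 1.1 kcal/mol at B3LYP-D3(BJ)/def2-SVP in the gas phase, in electronic energy, between the separate, relaxed molecules of the two sides.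

Now keep the basis set and turn to the single point that yields a barrier of 27.9 kcal/mol at B3LYP/def2-SVP//B3LYP-D3(BJ)/def2-SVP in the gas phase, in electronic energy, above the separated molecules. For the two sides of the step, the same single points give a reaction energy of 7.3 kcal/mol at B3LYP/def2-SVP//B3LYP-D3(BJ)/def2-SVP in the gas phase, in electronic energy, between the separate, relaxed molecules of the two sides. Going from B3LYP-D3(BJ)/def2-SVP to B3LYP/def2-SVP//B3LYP-D3(BJ)/def2-SVP, in electronic energy in the gas phase, raises the barrier, counted from the separated molecules, by 6.1 kcal/mol.

Last comes the other basis set, and its single point has a barrier of 24.5 kcal/mol at B3LYP-D3(BJ)/def2-TZVP//B3LYP-D3(BJ)/def2-SVP in the gas phase, in electronic energy, above the separated molecules. The two sides of the step are separated by a reaction energy of 5.2 kcal/mol at B3LYP-D3(BJ)/def2-TZVP//B3LYP-D3(BJ)/def2-SVP in the gas phase, in electronic energy, between the separate, relaxed molecules of the two sides. Going from B3LYP-D3(BJ)/def2-SVP to B3LYP-D3(BJ)/def2-TZVP//B3LYP-D3(BJ)/def2-SVP, in electronic energy in the gas phase, raises the barrier, counted from the separated molecules, by 2.7 kcal/mol. Outside that comparison, ωB97M-V/def2-TZVP, which benchmarks usually find more accurate, gives this step a barrier of 23.2 kcal/mol and a reaction energy of -2.8 kcal/mol on the same geometries. In electronic energy the step is therefore downhill, not uphill.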